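`C[C@@H:8]1[C@H](O)C[C@@H:3]1[OH:4]`

On C3 of the reaction as drawn sits a hydroxyl group, O4 with its hydrogen H4, and on the neighbouring ring carbon C8 sits a methyl group: `C[C@@H:8]1[C@H](O)C[C@@H:3]1[OH:4]>>C[CH2:8][C@H](O)C[CH:3]=[O:4]`. A class means here the same pattern of bonds that form, break or change their order, between the same elements; its members are steps of two public data sets, computed anew.

What is the starting molecule? It is a cyclobutane, `C[C@@H:8]1[C@H](O)C[C@@H:3]1[OH:4]`, with four carbon atoms in its ring and three substituents. Besides the hydroxyl group on C3 and the methyl group on C8, a second hydroxyl group stands on the other ring neighbour of C8. The fourth ring position is a methylene group, which links the carbon of that second hydroxyl group to C3.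

What does each reacting carbon carry as drawn? C3 has four single bonds: to O4, to C8, to the ring methylene group and to one hydrogen. C8 also has four: to C3, to the methyl group, to the carbon of the second hydroxyl group and to one hydrogen. Both are drawn as stereocentres.

Which bonds change? C8-C3, the ring bond between these two carbons, breaks. O4-H4 breaks as well. C8-H4 forms, and C3-O4 rises to a double bond. The second hydroxyl group, its carbon, the methyl group and the methylene group stand outside these four changes.

What shape do the reacting atoms take at the saddle point? C8, C3, O4 and H4 form a ring of four atoms there.

What is new in the product? The product, `C[CH2:8][C@H](O)C[CH:3]=[O:4]`, is an open-chain hydroxy aldehyde. C3 is now the aldehyde carbon, with O4 as its carbonyl oxygen, and C8 is the methylene carbon of an ethyl group, bearing the former H4.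

The geometries come from B3LYP-D3(BJ)/def2-SVP; the barriers, electronic energies in the gas phase, count from the minimum at the reactant end of the path. 76.1 kcal/mol at B3LYP/def2-SVP, 75.9 kcal/mol at B3LYP-D3(BJ)/def2-SVP: this step's barrier moves by -0.2 kcal/mol between the two. The 194 steps of its class computed alike show 0.0 kcal/mol in the median for that change, eight of ten between -0.4 kcal/mol and +0.4 kcal/mol: this step lies inside that span. Between B3LYP/def2-SVP and B3LYP-D3(BJ)/def2-SVP the class's median move is small, 0.0 kcal/mol: on a next step of this class computed alike it is the allowance that counts: 0.4 kcal/mol around the barrier at B3LYP/def2-SVP with the median added, as in eight of ten or more of these steps. This step's own sum, 76.1 kcal/mol, misses its barrier at B3LYP-D3(BJ)/def2-SVP by 0.2 kcal/mol: within the allowance; with nothing added the two barriers lie 0.2 kcal/mol apart; this step is one of the 194 steps counted.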